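Let us read the bonds that change off the drawing: `[H]/[N:3]=[C:2](N)/[C:9](C)=[CH:7]\O[CH3:8]>>C[C:9](=[C:2](N)[NH2:3])[CH:7]1O[CH2:8]1`. On the left we have an amidine carbon joined to a methyl-bearing alkene whose other end carries a methoxy group. On the right the methoxy carbon sits in a three-membered ring with the oxygen, and the imine nitrogen has become an amino group. C7-C8 forms, N3-H8 forms, C8-H8 breaks.

Reactant end of the path, transition state, product end: in that order, the named atoms' IAO charges, at B3LYP-D3(BJ)/def2-SVP, in e: C8 -0.17, -0.36, -0.08; H8 0.14, 0.25, 0.27; N3 -0.51, -0.45, -0.52; C2 0.27, 0.27, 0.22; C9 -0.05, -0.14, -0.18; C7 0.07, 0.15, 0.08.

C8 is the methoxy carbon, bonded to the ether oxygen, and C8 is more negative at the transition state than at either end of the path: by 0.19 e than at the reactant end, by 0.28 e than at the product end. H8 is the hydrogen that this carbon holds on the left and that the imine nitrogen holds on the right, and among the named atoms H8 has become more positive by 0.11 e on the way to the transition state, more than any other.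

Again reactant end, transition state, product end of the path: the Wiberg orders (IAO basis, at B3LYP-D3(BJ)/def2-SVP) of the bonds that change: C7-C8 0.01, 0.37, 0.97; N3-H8 0.01, 0.69, 0.86; C8-H8 0.94, 0.21, 0.00; C2-N3 1.79, 1.34, 1.14; C2-C9 0.98, 1.26, 1.59; C7-C9 1.81, 1.43, 1.03.

N3 is the imine nitrogen of the amidine, C7 the alkene carbon next to the ether oxygen, and the reacting atoms form a ring of six at the transition state. In that ring, among the bonds that form or break the one furthest along at the transition state is N3-H8, which forms, at 80% of its change in bond order; the one least far along is C7-C8, which forms, at 38%. In the mode that belongs to the single imaginary frequency of 672i cm-1 at the transition state, C8-H8 has the largest share of the stretching of the three forming and breaking bonds: 56%. Reactant end of the path, transition state, product end: in that order, the sum of the Wiberg orders of the changing bonds that end at one atom: C8 (C7-C8 and C8-H8): 0.95, 0.58, 0.97, the transition state's the lowest of the three; H8 (N3-H8 and C8-H8): 0.95, 0.90, 0.86, all three within 0.10 of each other. Lowest at the transition state, by 0.10 or more against both ends, in 95, neither lowest nor highest by that much in 5, highest in 0: that is how the sum of the orders of an atom's changing bonds stands in every 100 named atoms, in the steps computed for this set as this one was, that have two or more such bonds and are more negative at the transition state than at either end of the path; C8 is among the 95 with the lowest sum at the transition state.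

For this passage of H8 with closure of the oxirane ring, the calculation gives a barrier in electronic energy above the minimum at the reactant end of the path at ωB97M-V/def2-TZVP//B3LYP-D3(BJ)/def2-SVP in the gas phase that comes to 58.1 kcal/mol.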